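One bond has to be made in `CO[C:4](=[CH2:8])[CH-:2][N+:6](c1ccoc1)=[CH2:9]>>CO[C:4]1=[CH:2][N:6](c2ccoc2)[CH2:9][CH2:8]1`: C9-C8 forms, and no bond breaks outright. Around that new bond the drawing changes as well: N6-C9 drops to a single bond, C4-C8 drops to a single bond, and C2-C4 rises to a double bond.

As a synthetic chemist I read the left side like this. N6 carries the formal plus charge and the furan ring, C2 carries the formal minus charge, and C4 holds the methoxy group. The chain runs from the methylene end C8 through C4, C2 and N6 to the methylene end C9, so joining the two ends closes a ring. The product is a five-membered ring with one nitrogen in it. The furan ring stays on that nitrogen, and the methoxy group stands on the ring double bond.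

The step drawn here, read from left to right, is a 1,5-electrocyclisation of a C-vinyl azomethine ylide.

Three things are open for me. How high is the climb to the saddle point? Does that figure stay put when the same structures are scored with other methods? And how far below the reactant does the product end up?

The setting, unless another is named: electronic energy, ωB97M-V/def2-TZVP//B3LYP-D3(BJ)/def2-SVP, the gas phase, with a barrier measured from the reactant at its lowest located minimum. The saddle point stands at a barrier of 8.6 kcal/mol above the reactant at its lowest located minimum, in electronic energy at ωB97M-V/def2-TZVP//B3LYP-D3(BJ)/def2-SVP in the gas phase.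

Now the same saddle point, scored again. Level after level on the same structures (the saddle point and the minima on both sides, from B3LYP-D3(BJ)/def2-SVP), the barrier in electronic energy above the reactant at its lowest located minimum in the gas phase reads 9.9 kcal/mol at B3LYP-D3(BJ)/def2-SVP, 9.2 kcal/mol at M06-2X/6-31G(d), 9.2 kcal/mol at PBE0-D3(BJ)/def2-SVP and 8.6 kcal/mol at ωB97M-V/def2-TZVP.

Two of those methods can each be held against the one behind the geometries. In electronic energy in the gas phase, the change from B3LYP-D3(BJ)/def2-SVP to M06-2X/6-31G(d)//B3LYP-D3(BJ)/def2-SVP moves the barrier, counted from the reactant at its lowest located minimum, by 0.7 kcal/mol: the two values count as about the same. Next, in electronic energy in the gas phase, the change from B3LYP-D3(BJ)/def2-SVP to PBE0-D3(BJ)/def2-SVP//B3LYP-D3(BJ)/def2-SVP moves the barrier, counted from the reactant at its lowest located minimum, by 0.7 kcal/mol: the two values count as about the same.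

That leaves the end of the path, and what the product is worth.

The path ends with a reaction energy of -43.9 kcal/mol between the minima at the two ends of the path, in electronic energy at B3LYP-D3(BJ)/def2-SVP in the gas phase. The product comes with a reaction energy of -48.9 kcal/mol between the minima at the two ends of the path, in electronic energy at ωB97M-V/def2-TZVP//B3LYP-D3(BJ)/def2-SVP in the gas phase.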